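What barrier and what transition state belong to the step `CC[S@+:9]([CH2:2][CH3:3])[CH-:7]c1ccncc1>>[CH2:3]=[CH2:2].CC[S:9][CH2:7]c1ccncc1`? The forecaster could see the structures, the bonds that change, the level and the medium, and it could see none of the calculated numbers. The drawing shows S9 with a formal positive charge, bonded to two ethyl groups and to C7. C7 carries a formal negative charge, one hydrogen and the pyridyl ring. C2 is the carbon of one ethyl group attached to S9, and C3 is the end of that group, bearing H3. H3-C7 forms, H3-C3 breaks, C2-S9 breaks, and C3-C2 rises to a double bond. That leaves the alkene `C=C` and the sulfide `CCSCc1ccncc1`.

As drawn, from left to right, this step is an alpha',beta elimination of a free sulfonium ylide over five centres, the ylide carbon taking the beta hydrogen, giving an alkene and a sulfide.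

The forecaster reasoned that the plain ethyl arm would offer only weakly acidic beta hydrogens. It thought that the alkene would gain no stabilisation beyond its new double bond and that both features would push the barrier up. On the other side the forecaster argued that the ylide carbon would stay quite basic and that the positive sulfur would be a good leaving group. The sulfur should relax to a neutral sulfide as C2-S9 breaks, which should relieve the charge separation of the ylide. It reasoned that the pyridyl ring would delocalise the carbanion and raise the barrier somewhat. The forecaster judged that these opposing effects would settle the height of the barrier.

For the geometry, the forecaster pictured the hydrogen transfer and the carbon-sulfur cleavage going together. It expected C2-S9 to be stretched well beyond its normal length. H3-C3 should be stretched as well, with H3 lying between C3 and C7. The forecaster reasoned that both bond changes would have come equally far and that the alkene would not yet be formed. It concluded that the transition state would be central.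

Now the calculation. Here the level is PBE0-D3(BJ)/def2-TZVP//B3LYP-D3(BJ)/def2-SVP in the gas phase, energies are told in electronic energy with zero-point energy and a barrier is measured from the reactant at its lowest located minimum, save where something else is named. The step carries a reaction energy that comes to -11.0 kcal/mol between the separate, relaxed molecules of the two sides, in electronic energy with zero-point energy at PBE0-D3(BJ)/def2-TZVP//B3LYP-D3(BJ)/def2-SVP in the gas phase. The ylide faces an 18.7 kcal/mol barrier above the reactant at its lowest located minimum, in electronic energy with zero-point energy at PBE0-D3(BJ)/def2-TZVP//B3LYP-D3(BJ)/def2-SVP in the gas phase. The blind forecast of 24.0 kcal/mol for the barrier in electronic energy with zero-point energy above the reactant at its lowest located minimum at PBE0-D3(BJ)/def2-TZVP//B3LYP-D3(BJ)/def2-SVP in the gas phase was 5.3 kcal/mol too high.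

Next come the bonds themselves. The path starts with H3-C3 at 1.10 Å at the reactant end of the path and reaches H3-C3 at 1.25 Å at the transition state. The forecast of 1.40 Å for H3-C3 was 0.15 Å too long. The bond from sulfur to the ethyl arm has C2-S9 at 1.87 Å at the reactant end of the path and comes to C2-S9 at 2.46 Å at the transition state. The forecast of 2.25 Å for C2-S9 was 0.21 Å too short. The new bond to the ylide carbon shows H3-C7 at 1.60 Å, set against H3-C7 at 1.10 Å at the product end of the path.

How far has each bond come? By bond order is meant the Wiberg bond order in the IAO basis, by charge the IAO charge, at B3LYP-D3(BJ)/def2-SVP. The saddle point has H3-C7 with a bond order of 0.30 at the transition state, H3-C3 with a bond order of 0.62 and C2-S9 with a bond order of 0.37. Between the two carbons of the departing ethyl group stands C3-C2 with a bond order of 1.33. H3-C7 has covered 32% of the way to its product bond order, and H3-C3 has covered 35% of the way to its product bond order. H3-C3 and H3-C7 are about equally far along at the transition state. C2-S9 has covered 57% of the way to its product bond order at the transition state, and at the transition state, C2-S9 is further along than H3-C3. The carbon-sulfur cleavage is thus ahead of the hydrogen transfer, contrary to the forecast that both would have come equally far. The three forming and breaking bonds have made 41% of their change in bond order on average at the transition state, with a synchronicity of 0.81 at the transition state. The path has a single stage. As for the look of the saddle point, the blind forecast that the transition state would be central holds: this is a central transition state. This step's reaction energy is better taken from ωB97M-V/def2-TZVP, which on the same geometries gives -18.0 kcal/mol with zero-point energy.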